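`COC(=O)C[N:2]=[N+:9]=[N-:6].C/[CH:8]=[CH:3]/C>>COC(=O)C[N:2]1[N:9]=[N:6][C@H:3](C)[C@H:8]1C`

`COC(=O)C[N:2]=[N+:9]=[N-:6].C/[CH:3]=[CH:8]/CO>>COC(=O)C[N:2]1[N:9]=[N:6][C@@H:3](C)[C@@H:8]1CO`

As drawn, from left to right, either reaction is a 1,3-dipolar cycloaddition of an azide to an alkene.

What stays the same in both reactions is the azide and the reacting core. In the methyl member and the hydroxymethyl member alike, the azide is methyl azidoacetate: a methyl ester whose methylene carbon carries N2, with N2 joined to the central N9, which bears a formal positive charge, and N9 joined to the terminal N6, which bears a formal negative charge. The partner in each is an open-chain alkene with a trans double bond between C3 and C8, and C3 carries a methyl group in each. Two bonds form, N2-C8 and N6-C3, and none breaks outright: C8-C3 drops to a single bond, and N2-N9 drops to a single bond. The one group that is changed stands on C8. In the methyl member it is a methyl group and the alkene is a butene; in the hydroxymethyl member it is a hydroxymethyl group and the alkene is crotyl alcohol. C8 is itself an atom that gains a bond. Each product is a triazoline, a five-membered ring of N2, N9, N6, C3 and C8, with a double bond between N9 and N6 and the ester side chain on N2.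

A barrier means, for both members, the height above the separated molecules; every barrier below is an electronic energy in the gas phase; a gap is called only where it is larger than 1.0 kcal/mol; each structure is the one optimised at B3LYP-D3(BJ)/def2-SVP, whatever the level of its energy. The methyl member's barrier stands at 22.2 kcal/mol and the hydroxymethyl member's at 15.8 kcal/mol at B3LYP/def2-SVP: the hydroxymethyl member has the lower barrier, by 6.4 kcal/mol. At B3LYP-D3(BJ)/def2-SVP, the methyl member has a barrier of 13.7 kcal/mol and the hydroxymethyl member one of 7.9 kcal/mol; between the two lies a gap of 5.8 kcal/mol, the hydroxymethyl member being the lower. Between B3LYP/def2-SVP and B3LYP-D3(BJ)/def2-SVP the two barriers move by -8.5 kcal/mol (the methyl member) and -7.9 kcal/mol (the hydroxymethyl member); the hydroxymethyl member's barrier less the methyl member's makes a gap of -6.4 kcal/mol before the change and of -5.8 kcal/mol after, a move of 0.6 kcal/mol. Taking the counted pairs of the class together, 648 pairs of 640 reactions, a barrier's move has a median size of 7.5 kcal/mol, a gap's move one of 0.6 kcal/mol, and eight of ten gaps move by no more than 1.2 kcal/mol; of the 355 pairs whose gap is called at B3LYP/def2-SVP, the order at B3LYP-D3(BJ)/def2-SVP is the same in 294, the reverse in 1 and too close to call in 60; the count takes in this pair too. Where a further pair of the class comes in, what the gap is at B3LYP/def2-SVP serves as the estimate at B3LYP-D3(BJ)/def2-SVP, and eight of ten stay within 1.2 kcal/mol of that; a barrier by itself moves by 7.5 kcal/mol in the median, at least twice as far as a gap (0.6 kcal/mol); these numbers leave aside how near either level comes to the truth. Worked on this pair: a move of 0.6 kcal/mol, within the allowance of 1.2 kcal/mol; the order of the two holds, with the hydroxymethyl member the lower at B3LYP/def2-SVP as at B3LYP-D3(BJ)/def2-SVP.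

How often such an estimate holds was counted on some computed cases of the class; for further cases it may hold less often.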